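To the forecaster, the first thing in view was a pair of charges held apart by only one carbon in the gas phase. The step as drawn is `C[C@H](c1ccccc1)[N@@H+:2](Cc1ncc(-c2ccccc2)[nH]1)[C@@:5](Oc1ccccc1)(OC(C)(C)C)[O-:9].c1c[nH:7][c:4](cc1)=[O:10]>>c1ccccc1[C@H]([N:2](Cc1[nH]c(-c2ccccc2)cn1)[C@:5](Oc1ccccc1)([OH:9])OC(C)(C)C)C.[n:7]1[c:4](cccc1)[OH:10]`. As drawn, the step is a proton relay through 2-pyridone that turns a zwitterionic tetrahedral adduct into the neutral form. In the substrate, N2 bears H2 and a formal positive charge, and O9 bears a formal negative charge. Both atoms are bonded to C5, which also carries the phenoxy and tert-butoxy groups. In the pyridone, H7 sits on the ring nitrogen N7, and O10 is the carbonyl oxygen on C4. As drawn, O9-H7 and H2-O10 form, while N2-H2 and N7-H7 break.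

The forecaster reasoned that so unscreened a species would be very high in energy. It argued that neutralising the charges should release a great deal, and that the cost of the hydroxy tautomer would offset only a small part of that gain, mistaking that tautomer for the less favoured one when in the gas phase it is slightly more stable than the pyridone. A strongly downhill step should have a low barrier. Proton motion between electronegative atoms should also need little reorganisation of the heavy atoms.

The forecaster expected the two transfers to be unequal. It reasoned that O9 was the strongest base present and that the pyridone's N7-H7 was fairly acidic. H7 should therefore move first, with N7-H7 stretched and H7 roughly shared at the saddle point. The forecaster judged that H2 would stay nearer N2, because O10 would become strongly basic only as H7 began to leave. The forecaster expected the H2-O10 contact to be short all the same, because of a strong ionic attraction at that site.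

Behind both geometries and energies stands OrbMol v2, a neural network potential. For what follows, the zero is the minimum at the start of the path, in gas-phase electronic energy; at the reactant end the molecules form a single complex. The step comes out with an 8.4 kcal/mol barrier. The blind forecast of 3.0 kcal/mol for the barrier was 5.4 kcal/mol too low. Next comes a reaction energy of 2.5 kcal/mol, between the path's two minima, with the products still together as one complex. At this level and between these minima the step is uphill, so the guess of a strongly downhill step did not hold. Just one starting arrangement and conformer of the partners was followed.

The bonds themselves are the next question. GFN2-xTB provided the Wiberg bond orders. The two bonds that form carry a bond order of 0.66 for O9-H7 at the saddle point and a bond order of 0.36 for H2-O10. The two bonds that break carry a bond order of 0.53 for N2-H2 and a bond order of 0.20 for N7-H7. Within the heavy-atom framework, the calculation finds a bond order of 1.09 for C5-O9 and a bond order of 1.30 for O10-C4.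

Distances give the same structure in ångström. On the substrate side, the bond to H2 shows an N2-H2 distance of 1.04 Å at the path's reactant end and an N2-H2 distance of 1.21 Å in the transition structure. The forming bond to O9 shows an O9-H7 length of 0.99 Å at the path's end and an O9-H7 distance of 1.05 Å at the saddle point. On the pyridone side, the optimised structures have N7-H7 at 1.04 Å at the path's start and an N7-H7 distance of 1.52 Å at the transition state. The forecast of 1.25 Å for N7-H7 lay 0.27 Å too short. N7-H7 at the transition state, 1.52 Å, is longer than N2-H2, 1.21 Å. The remaining bond shows an H2-O10 separation of 1.00 Å at the product end and an H2-O10 distance of 1.30 Å at the transition state. The forecast of 1.45 Å for H2-O10 turned out 0.15 Å too long. The potential approximates ωB97M-V in def2-TZVPD. The energy of the saddle point was lowered by three tenths of a kcal/mol, to match DFT on related steps. Zero-point energy is not part of the electronic energies, while a hydrogen moves in this step.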